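Notes to self on this fragmentation. Start from the drawing of `C[C:5](N)([CH3:1])[CH2:3]N[CH:6]=[CH2:4]`. C5 is a quaternary carbon: it carries an amino group, one plain methyl group, the methyl group C1 whose hydrogen H1 takes part, and the methylene C3. C3 is bonded on its other side to a nitrogen, and that nitrogen carries the vinyl group made of C6 and the terminal methylene C4.

The products are `C[C:5](N)=[CH2:1]` and `N1[CH:6]([CH3:4])[CH2:3]1`. Reading across the arrow gives the bond changes. C1-H1 breaks and C4-H1 forms, so the hydrogen moves from the methyl group on C5 to the vinyl terminus. C5-C3 breaks, which splits the molecule in two. C3-C6 forms. C3 and C6 both hang on the same nitrogen, so the new bond closes a three-membered ring, which bears C4 as a methyl group. C5-C1 rises to a double bond, and C6-C4 drops to a single bond.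

At the saddle point the reacting atoms H1, C1, C5, C3, C6 and C4 form a ring of six atoms. The saddle point and the minima on both sides were optimised at B3LYP-D3(BJ)/def2-SVP, and every other level enters as a single point on those geometries.

What is open: how high is the barrier of this step, and what number does each of the other levels put on it? A convention comes before any energy: energies are given in electronic energy at B3LYP-D3(BJ)/def2-SVP in the gas phase, unless something else is named, and a barrier is counted from the minimum at the reactant end of the path.

For the barriers, the barrier in electronic energy above the minimum at the reactant end of the path in the gas phase, always with the saddle point and the minima on both sides as optimised at B3LYP-D3(BJ)/def2-SVP, comes to 89.4 kcal/mol at B3LYP-D3(BJ)/def2-SVP, 89.7 kcal/mol at B3LYP/def2-SVP, 94.0 kcal/mol at M06-2X/def2-TZVP and 96.4 kcal/mol at ωB97M-V/def2-TZVP.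

The reaction energies get their own paragraph. The geometry's own level yields a 27.3 kcal/mol reaction energy in electronic energy between the minima at the two ends of the path at B3LYP-D3(BJ)/def2-SVP in the gas phase. With the dispersion term left out there is a 24.2 kcal/mol reaction energy in electronic energy between the minima at the two ends of the path at B3LYP/def2-SVP//B3LYP-D3(BJ)/def2-SVP in the gas phase. Next comes a 23.7 kcal/mol reaction energy in electronic energy between the minima at the two ends of the path at M06-2X/def2-TZVP//B3LYP-D3(BJ)/def2-SVP in the gas phase. The remaining level has a 24.8 kcal/mol reaction energy in electronic energy between the minima at the two ends of the path at ωB97M-V/def2-TZVP//B3LYP-D3(BJ)/def2-SVP in the gas phase.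

Now the shifts of the barrier against the geometry's own level, same order. On the dispersion term, at B3LYP-D3(BJ)/def2-SVP, in electronic energy, the D3(BJ) dispersion term moves the barrier, counted from the minimum at the reactant end of the path, by 0.3 kcal/mol, which counts as about the same. Then going from B3LYP-D3(BJ)/def2-SVP to M06-2X/def2-TZVP//B3LYP-D3(BJ)/def2-SVP, in electronic energy in the gas phase, raises the barrier, counted from the minimum at the reactant end of the path, by 4.6 kcal/mol. Finally, going from B3LYP-D3(BJ)/def2-SVP to ωB97M-V/def2-TZVP//B3LYP-D3(BJ)/def2-SVP, in electronic energy in the gas phase, raises the barrier, counted from the minimum at the reactant end of the path, by 7.0 kcal/mol.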